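The bonds to be made in `FC(F)(F)[C:9]#[N+:2][O-:6].COC[C:8](C)=[S:5]>>COC[C@@:8]1(C)[O:6][N:2]=[C:9](C(F)(F)F)[S:5]1` are C9-S5 and O6-C8, and no bond between the labelled atoms is lost outright. As drawn, from left to right, this step is a 1,3-dipolar cycloaddition of a nitrile oxide to a thiocarbonyl group. On the left stands `[O-:6][N+:2]#[C:9]C(F)(F)F`, in which C9 carries a trifluoromethyl group and is triple-bonded to N2, and N2 is bonded to O6. N2 bears the formal positive charge and O6 the formal negative one. C9 and O6 are the two ends of this three-atom unit. The other molecule, `COC[C:8](C)=[S:5]`, is neutral: C8 is double-bonded to S5 and bears a methyl group and a methoxymethyl group. On the right stands one neutral molecule, `COC[C@@:8]1(C)[O:6][N:2]=[C:9](C(F)(F)F)[S:5]1`, which has no formal charges as drawn. Its ring has five atoms, in the order C8, O6, N2, C9, S5, and the bond from S5 back to C8 completes it. C9-N2 is a double bond in this ring, and S5-C8 drops to a single bond. C8 now carries four different substituents, namely O6, S5, the methyl group and the methoxymethyl group, and the product is drawn with one configuration at that carbon. One set of geometries, optimised at B3LYP-D3(BJ)/def2-SVP, serves both levels; the energies are electronic, in the gas phase; a reaction energy is the difference between the separate, relaxed molecules of the two sides. For this step the calculation gives a reaction energy of -45.7 kcal/mol at B3LYP-D3(BJ)/def2-SVP and of -53.3 kcal/mol at ωB97M-V/def2-TZVP, a shift of -7.6 kcal/mol. Within the class, over 71 counted steps, the shift has a median of -7.5 kcal/mol, eight of ten from -9.4 kcal/mol to -6.5 kcal/mol; this step is among those counted and lies inside that span. On a further step of the class, the class's rule gives that step's reaction energy at ωB97M-V/def2-TZVP as the one at B3LYP-D3(BJ)/def2-SVP less 7.5 kcal/mol, usually to within 1.9 kcal/mol, that span's farthest reach from its median; it is the shift's spread that the margin measures: how near either level comes to the true value is another matter. This step by the rule: -45.7 kcal/mol less 7.5 kcal/mol comes to -53.2 kcal/mol, against -53.3 kcal/mol at ωB97M-V/def2-TZVP, 0.1 kcal/mol away, inside the margin.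

How often such an estimate holds was counted on some computed cases of the class; for further cases it may hold less often.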